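`C[N+:6](C)([CH2:9][CH3:5])[CH-:4][c:8]1cccnc1`

Three bonds have to be made or broken here, H5-C4, H5-C5 and C9-N6, and you can find each of them in the drawing: `C[N+:6](C)([CH2:9][CH3:5])[CH-:4][c:8]1cccnc1>>[CH2:5]=[CH2:9].C[N:6](C)[CH2:4][c:8]1cccnc1`. The step drawn here, read from left to right, is an alpha',beta elimination of a free ammonium ylide over five centres, the ylide carbon taking the beta hydrogen, giving an alkene and a tertiary amine. What is the reactant? It is a neutral molecule with two formal charges on neighbouring atoms: N6 carries the plus, and C4, bonded directly to it, carries the minus. Besides C4, N6 bears two methyl groups and an ethyl group, attached through C9, whose other carbon is C5, the one holding H5. C4 bears one hydrogen and C8, a carbon of a pyridine ring; one ring carbon separates C8 from the ring nitrogen. And the products? One is ethene, with C5 and C9 as its two carbons. The other is the amine, in which N6 and C4 carry no charge and C4 holds two hydrogens, one of them the former H5. Which atom changes its partner? H5 passes from C5 to C4: H5-C5 breaks and H5-C4 forms. C9-N6 breaks, and C5-C9 rises to a double bond. Every barrier here is an electronic energy at B3LYP-D3(BJ)/def2-SVP; each barrier stands above the reactant at its lowest located minimum; no structure was relaxed in a solvent model: each such model acts on the gas-phase geometries as they are. This step has a barrier of 9.7 kcal/mol in the gas phase and one of 13.9 kcal/mol in a conductor-like polarizable continuum model of toluene, a shift of +4.2 kcal/mol with the change of medium. Across the 35 steps counted in this class, the shift of the barrier has +3.4 kcal/mol as its median and +2.4 kcal/mol to +4.3 kcal/mol as the span of eight in ten; this step belongs to those counted and lies within that span. Where a further step of this class comes in, the barrier in the conductor-like model of toluene is estimated as the one in the gas phase plus 3.4 kcal/mol; the margin on that is 1.0 kcal/mol (so far does the span reach from its median); the margin is on the shift alone, not on how true the continuum model is. Carried out on this step, the rule gives 9.7 kcal/mol plus 3.4 kcal/mol, that is 13.1 kcal/mol; the calculation in the conductor-like model of toluene gives 13.9 kcal/mol, and that leaves 0.8 kcal/mol, inside the margin; without the 3.4 kcal/mol of the rule the gap is 4.2 kcal/mol. This step's gas-phase barrier is better taken from ωB97M-V/def2-TZVP, which on the same geometries gives 18.9 kcal/mol.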